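The forecaster could see the structures and the bonds that change; it could see no number of the calculation. The reaction as drawn is `C/[N+:6]([CH2-:9])=[CH:7]\C.C/[CH:2]=[CH:4]\OC(F)(F)F>>C[N:6]1[CH2:9][C@@H:2](C)[C@@H:4](OC(F)(F)F)[C@H:7]1C`.

As drawn, from left to right, this step is a 1,3-dipolar cycloaddition of an azomethine ylide to an alkene.

In this drawing, partner A is `[CH2-:9]/[N+:6](C)=[CH:7]/C`, which bears N6, C7 and C9, and partner B is `C/[CH:2]=[CH:4]\OC(F)(F)F`, which bears C2 and C4. Two bonds form, C7-C4 and C9-C2, and a ring of five atoms closes. C7 and C2 each carry a methyl group, C4 carries the trifluoromethoxy group and C9 is a methylene end.

How high should the barrier be? The forecaster reasoned that both partners were rather electron-rich and that the orbital match would be mediocre. It expected that match to raise the barrier, while the reactivity of azomethine ylides should temper it.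

What should the forming bonds look like at the saddle point? The forecaster judged that C9-C2 would be the shorter one because it pairs the small methylene end with the methyl-bearing carbon. It reasoned that C7-C4 would stay longer because it joins two substituted carbons.

Where should the saddle point lie along the path? The forecaster concluded that its distances and its barrier would place the transition state roughly midway, in a central position.

Now the calculation, and first its energies: the level is ωB97M-V/def2-TZVP//B3LYP-D3(BJ)/def2-SVP in the gas phase, the energies are given in enthalpy and a barrier is counted from the separated molecules, unless something else is named. For the whole step the calculation gives a reaction energy of -73.5 kcal/mol between the separate, relaxed molecules of the two sides, in enthalpy at ωB97M-V/def2-TZVP//B3LYP-D3(BJ)/def2-SVP in the gas phase. The climb to the saddle point comes out as a barrier of 3.1 kcal/mol above the complex of the two partners, in enthalpy at ωB97M-V/def2-TZVP//B3LYP-D3(BJ)/def2-SVP in the gas phase. The second figure for that climb is a barrier of -1.8 kcal/mol above the separated molecules, in enthalpy at ωB97M-V/def2-TZVP//B3LYP-D3(BJ)/def2-SVP in the gas phase. The blind forecast of 13.0 kcal/mol for the barrier in enthalpy above the separated molecules at ωB97M-V/def2-TZVP//B3LYP-D3(BJ)/def2-SVP in the gas phase was 14.8 kcal/mol too high.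

The separated molecules first bind to a complex that lies 4.9 kcal/mol below them; the saddle point lies above that complex and below the separated molecules: hence the minus sign.

What does it cost the two partners to take up the shape of the saddle point? On that cost, the electronic distortion energy of partner B at B3LYP-D3(BJ)/def2-SVP in the gas phase, 5.9 kcal/mol, is larger than that of partner A, 4.3 kcal/mol. Against it stands an electronic interaction energy of -16.4 kcal/mol between the two distorted partners at the transition state at B3LYP-D3(BJ)/def2-SVP in the gas phase.

How long are the forming bonds at the saddle point? The optimised structure has C7-C4 at 2.53 Å at the transition state; the forecast of 2.35 Å for C7-C4 was 0.18 Å too short. The other forming bond comes to C9-C2 at 2.49 Å. The forecast of 2.15 Å for C9-C2 was 0.34 Å too short. The closed ring has C7-C4 at 1.55 Å at the product end of the path and C9-C2 at 1.53 Å.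

Bond orders are Wiberg bond orders in the IAO basis, at B3LYP-D3(BJ)/def2-SVP. How far have the bonds come at the saddle point? The forming pair shows C7-C4 with a bond order of 0.21 at the transition state and C9-C2 with a bond order of 0.24. Within the partners, the structure has C7-N6 with a bond order of 1.35, C9-N6 with a bond order of 1.31 and C4-C2 with a bond order of 1.66. C7-C4 has covered 18% of the way to its product bond order, and C9-C2 has covered 21% of the way to its product bond order. C9-C2 and C7-C4 are about equally far along at the transition state. The two forming bonds have made 19% of their change in bond order on average at the transition state. The blind forecast that the transition state would be central does not hold: this is an early transition state.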